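`Cl[C:8]([CH:9]=[C:5]=[O:4])=[O:7].FC(F)[CH:10]=[O:1]>>FC(F)[C@H:10]1[O:7][C:8](Cl)=[CH:9][C:5](=[O:4])[O:1]1`

`c1ccc(O[C:8]([CH:9]=[C:5]=[O:4])=[O:7])cc1.FC(F)[CH:10]=[O:1]>>FC(F)[C@H:10]1[O:7][C:8](Oc2ccccc2)=[CH:9][C:5](=[O:4])[O:1]1`

The pair shown is made of two reactions of a single class: from left to right as drawn, a [4+2] cycloaddition of an alpha-oxoketene with a carbonyl compound to a 1,3-dioxin-4-one each time.

Both members share the same aldehyde, in which C10 carries a difluoromethyl group and a double bond to O1. In both, the second molecule on the left-hand side is an alpha-oxoketene: a cumulated chain O4, C5, C9, with C9 joined to the acyl carbon C8, which bears a double bond to O7. In the chloro member this molecule is an acid chloride, and in the phenoxy member it is a phenyl ester.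

The right-hand side of each reaction is a single molecule, built around a six-membered ring that runs through C10, O7, C8, C9, C5 and O1. Two bonds are new there: O7-C10 and C5-O1 form. None of the bonds on the left-hand side is lost outright. C10-O1 drops to a single bond, as do O7-C8 and C9-C5, and C8-C9 rises to a double bond.

The one group that is changed stands on C8: a chlorine atom in the chloro member, and a phenoxy group, bound through its oxygen, in the phenoxy member. On the left-hand side, C8 is an atom whose bonds to O7 and C9 change, so the group sits directly on such an atom. On the right-hand side it stands on that same carbon, now a ring atom, next to O7, which holds the new bond to C10.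

What is compared throughout is the electronic reaction energy in the gas phase; reaction energies are ranked with their signs, the more negative being the lower, and not ranked at 1.0 kcal/mol or less apart; structures are not part of the comparison: reactants and products are those optimised at B3LYP-D3(BJ)/def2-SVP for both levels; one definition serves both members: right-hand side less left-hand side, taken between the separate, relaxed molecules of the two sides.

At B3LYP-D3(BJ)/def2-SVP, -22.3 kcal/mol is computed as the reaction energy of the chloro member, -24.5 kcal/mol as that of the phenoxy member: the phenoxy member is lower in reaction energy by 2.2 kcal/mol.

The chloro member's reaction energy at ωB97M-V/def2-TZVP amounts to -21.3 kcal/mol, the phenoxy member's to -21.1 kcal/mol; neither is named as the lower, since 0.2 kcal/mol is too close to call.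

The phenoxy member's reaction energy less the chloro member's equals the energy of an exchange on paper, in which the phenoxy member's reaction runs forwards and the chloro member's backwards.

As the level changes, the chloro member's reaction energy shifts by +1.0 kcal/mol, the phenoxy member's by +3.4 kcal/mol; the difference between the two changes by 2.4 kcal/mol, from -2.2 kcal/mol to +0.2 kcal/mol.

Within the class (824 counted pairs from 468 reactions), a reaction energy shifts by 1.3 kcal/mol in the median, a difference by 0.6 kcal/mol (sizes only); eight in ten differences change by 1.4 kcal/mol at most; a lower member can be named at B3LYP-D3(BJ)/def2-SVP in 551 pairs: at ωB97M-V/def2-TZVP the same member is lower in 472, the other in 1, and the call is too close in 78; this pair is part of that count.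

In the case of one more pair from this class, the difference at B3LYP-D3(BJ)/def2-SVP serves as the estimate at ωB97M-V/def2-TZVP, to within 1.4 kcal/mol eight times out of ten; the lower member stays the lower in 472 of 551 pairs that can be ranked; single reaction energies are shifted at least twice as much, 1.3 kcal/mol against 0.6 kcal/mol in the median; the counts compare one setting with the other and give no verdict on either level.

Carried over unchanged, this pair's difference would be off by 2.4 kcal/mol, outside the 1.4 kcal/mol allowed; at B3LYP-D3(BJ)/def2-SVP the lower reaction energy belongs to the phenoxy member; at ωB97M-V/def2-TZVP the call is too close.

How often such an estimate holds was counted on some computed cases of the class; for further cases it may hold less often.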